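`[CH:2]#[N+:9][S-:5].CO[C:6]#[CH:8]>>CO[c:6]1[s:5][n:9][cH:2][cH:8]1`

`c1ccc([C:2]#[N+:9][S-:5])cc1.CO[C:6]#[CH:8]>>CO[c:6]1[s:5][n:9][c:2](-c2ccccc2)[cH:8]1`

The pair shown is made of two reactions of a single class: from left to right as drawn, a 1,3-dipolar cycloaddition of a nitrile sulfide to an alkyne each time.

Both the hydrogen member and the phenyl member have the same alkyne on the left-hand side, with a methoxy group on C6 and a hydrogen atom on C8, its two carbons joined by a triple bond. Its partner on that side is a nitrile sulfide, an open chain of C2, N9 and S5, with C2 triple-bonded to N9, a positive formal charge on N9 and a negative one on S5. On the right-hand side of each member stands one molecule, which contains a five-membered ring and carries no formal charges. The ring atoms, in sequence, are S5, N9, C2, C8 and C6. Two bonds are new on the right-hand side: C2-C8 forms and S5-C6 forms, so the two ends of the nitrile sulfide are joined to the two alkyne carbons. The triple bonds C2-N9 and C8-C6 of the left-hand side are gone: each of these atom pairs is linked on the right-hand side by a bond of the ring. The one change from member to member is the group on C2: a hydrogen atom in the hydrogen member, a phenyl group in the phenyl member. That group sits directly on C2, an atom whose bonds change, on the left-hand side, where C2 is bound to N9, and on the right-hand side, where C2 stands in the ring between N9 and C8.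

Reaction energies are ranked with their signs, the more negative being the lower, and not ranked at 1.0 kcal/mol or less apart; both reaction energies are defined alike: the difference between the separate, relaxed molecules of the two sides, with the left-hand side subtracted; neither the kind of energy nor the level changes: each number is an electronic reaction energy at B3LYP-D3(BJ)/def2-SVP; structures are not part of the comparison: reactants and products are the gas-phase ones in both media.

In the gas phase the reaction energy of the hydrogen member is -90.7 kcal/mol and that of the phenyl member -86.4 kcal/mol; the two differ by 4.3 kcal/mol, with the hydrogen member the lower.

In a conductor-like polarizable continuum model of toluene the hydrogen member shows a reaction energy of -88.7 kcal/mol, the phenyl member one of -84.7 kcal/mol: the hydrogen member is lower in reaction energy by 4.0 kcal/mol.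

Subtracting the hydrogen member's reaction energy from the phenyl member's gives the energy of a formal exchange: the phenyl member's reaction forwards, the hydrogen member's backwards.

The step from the gas phase to the conductor-like model of toluene changes the reaction energy of the hydrogen member by +2.0 kcal/mol and that of the phenyl member by +1.7 kcal/mol; the difference reads +4.3 kcal/mol in the gas phase and +4.0 kcal/mol in the conductor-like model of toluene and so changes by 0.3 kcal/mol.

Within the class (363 counted pairs from 281 reactions), a pair's difference changes by a median of 0.2 kcal/mol, against 1.8 kcal/mol for a reaction energy alone, both as sizes; in eight pairs out of ten the change is 0.6 kcal/mol or less; 186 pairs can be ranked in the gas phase, and in the conductor-like model of toluene the ranking is unchanged in 176, reversed in none and lost, as too close, in 10; that count includes this pair.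

For one more pair from the class, the difference in the conductor-like model of toluene can be put equal to the one in the gas phase, a rule that is off by 0.6 kcal/mol or less eight times out of ten; in 176 of the 186 ranked pairs the lower member stays the same; the 0.2 kcal/mol of a difference compares with 1.8 kcal/mol for a reaction energy on its own: at least double; the accuracy of the continuum model is not what these counts test.

In this pair the difference changes by 0.3 kcal/mol, within the rule's 0.6 kcal/mol; the hydrogen member stays the lower member, in the gas phase and in the conductor-like model of toluene.

How often such an estimate holds was counted on some computed cases of the class; for further cases it may hold less often.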